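In `CC[C:1]#[N+:9][CH-:8]/[C:7](C(F)(F)F)=[N:2]/C>>CC[c:1]1[n:9][cH:8][c:7](C(F)(F)F)[n:2]1C`, the reactant carries an ethyl group on C1, a methyl group on N2 and a trifluoromethyl group on C7, while C8 bears one hydrogen. As drawn, from left to right, this step is a ring closure of a C-imidoyl nitrile ylide to an imidazole. The reactant is an open chain: C1 is triple-bonded to N9, N9 is singly bonded to C8, C8 is singly bonded to C7, and C7 is double-bonded to N2. Formal charges stand on two neighbouring atoms, positive on N9 and negative on C8, and the molecule as a whole is neutral. C1 and N2 are the reacting atoms, each with two neighbours in the reactant and three in the product, and C1-N2 is the one new bond on the product side. No bond of the reactant is gone. The product is an uncharged imidazole, and its drawing has a five-membered ring. In the Kekulé drawing of that ring, C7-N2 drops to a single bond, C8-C7 rises to a double bond, and C1-N9 is drawn as a double bond. Reaction energies are differences between the reactant and the product, each at its lowest located minimum; electronic energies in the gas phase are used throughout; one set of geometries, optimised at B3LYP-D3(BJ)/def2-SVP, serves both levels. The reaction energy of this step is -68.5 kcal/mol at M06-2X/def2-TZVP, -70.5 kcal/mol at ωB97M-V/def2-TZVP: the reaction energy shifts by -2.0 kcal/mol. Within the class, over 77 counted steps, the median shift is -1.7 kcal/mol, with eight of ten between -2.6 kcal/mol and -1.3 kcal/mol; among those counted, this step lies inside that span. For a further step of this class, the reaction energy at ωB97M-V/def2-TZVP is estimated as the one at M06-2X/def2-TZVP less 1.7 kcal/mol, allowing 0.9 kcal/mol, as far as that span reaches from the median; it is the shift's spread that the margin measures: how near either level comes to the true value is another matter; in this class the margin exceeds half of the median shift (0.9 kcal/mol against 1.7 kcal/mol): eight of ten counted steps shift the same way, by anything from -2.6 kcal/mol to -1.3 kcal/mol, so the rule gives the direction rather than the size. On this step: -68.5 kcal/mol less 1.7 kcal/mol gives -70.2 kcal/mol, where ωB97M-V/def2-TZVP gives -70.5 kcal/mol, 0.3 kcal/mol away, inside the margin; the rule aside, 2.0 kcal/mol separates the value at M06-2X/def2-TZVP from the value at ωB97M-V/def2-TZVP.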